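At the reactant end of the path stand two partners: the azide `C=CN=[N+]=[N-]` and the alkyne `C#Cc1cccc(F)c1`. Every bond stands as drawn on the left of the step, `C=C[N:7]=[N+:3]=[N-:1].Fc1cccc([C:2]#[CH:5])c1>>C=C[n:7]1[n:3][n:1][c:2](-c2cccc(F)c2)[cH:5]1`.

In the azide, N7 carries a vinyl group and is joined to N3, and N3 is joined to the terminal nitrogen N1, so the three nitrogen atoms form a chain. The formal charges are drawn as plus on N3 and minus on N1. In the alkyne, C2 and C5 are joined by a triple bond. C2 carries the fluorophenyl ring, and C5 carries the terminal hydrogen. The fluorine stands meta to the alkyne on that ring.

Compare the two sides of the drawing and two new bonds appear: N7-C5 forms, and N1-C2 forms. They join the end atoms of the nitrogen chain to the two alkyne carbons. The right side carries a ring of five atoms, three of them nitrogen. Read around that ring, the atoms run N7, N3, N1, C2, C5 and back to N7. The vinyl group stays on N7, the hydrogen stays on C5, and every atom on the left reappears on the right.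

As drawn, from left to right, this step is a 1,3-dipolar cycloaddition of an azide to an alkyne.

Energies and bond orders come next, at the atoms that are to be joined. What follows is electronic energy at B3LYP-D3(BJ)/def2-SVP in the gas phase, with each barrier counted from the complex of the two partners, wherever nothing else is named. The charges are IAO charges and the bond orders are of Wiberg's kind, in the IAO basis. Take N7 and C5, and with them N1 and C2: at 4% of the stretch of the path in which the bonds change, the electronic energy at B3LYP-D3(BJ)/def2-SVP in the gas phase is 15.2 kcal/mol above the complex of the two partners, with N7-C5 at 2.42 Å (bond order 0.08), N1-C2 at 2.59 Å (0.07).

Where does the transition state lie on the way? The transition state is reached at 32% of the stretch of the path in which the bonds change.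

How high does it stand? In the calculation the climb comes out as a 20.5 kcal/mol barrier above the complex of the two partners, in electronic energy at B3LYP-D3(BJ)/def2-SVP in the gas phase. Right beside that figure stands a 25.2 kcal/mol barrier above the complex of the two partners, in electronic energy at ωB97M-V/def2-TZVP//B3LYP-D3(BJ)/def2-SVP in the gas phase.

How far have N7-C5 and N1-C2 come at that saddle point? The two forming bonds have made 22% of their change in bond order at the transition state, on average: by that measure (under 40% early, over 60% late) it is early; where it lies on the way, in per cent of the stretch, is another measure. N7-C5 and N1-C2 are about equally far along at the transition state.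

Do N7-C5 and N1-C2 change together or one after the other? Along the path N1-C2 and N7-C5 change together. N7-C5 reaches half of its change at 57% of the stretch of the path in which the bonds change, and N1-C2 reaches half of its change at 57% of that stretch. The path runs in one stage.

Turn again to N7-C5 and N1-C2: at 97% of the stretch of the path in which the bonds change, the electronic energy at B3LYP-D3(BJ)/def2-SVP in the gas phase is 43.9 kcal/mol below the complex of the two partners, with N7-C5 at 1.49 Å (bond order 1.15), N1-C2 at 1.43 Å (1.21).

At 97% of that stretch the path is not yet at its end: the energy there lies 23.4 kcal/mol above the minimum at the product end of the path. The calculation gives a reaction energy that comes to -67.3 kcal/mol between the minima at the two ends of the path, in electronic energy at B3LYP-D3(BJ)/def2-SVP in the gas phase.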